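`[cH:4]1[cH:3][n:2][n:5][cH:10][n:8]1.CC(C)(C)[CH:9]=[CH2:1]>>CC(C)(C)[C@H:9]1[C@@H:10]2[N:5]=[N:2][C@@H:3]([CH:4]=[N:8]2)[CH2:1]1`

`[cH:4]1[cH:3][n:2][n:5][cH:10][n:8]1.CC(C)(C)OC(=O)[CH:9]=[CH2:1]>>CC(C)(C)OC(=O)[C@H:9]1[C@@H:10]2[N:5]=[N:2][C@@H:3]([CH:4]=[N:8]2)[CH2:1]1`

One class holds both reactions shown: taken from left to right as drawn, either one is a Diels-Alder reaction of an azine with an alkene or allene.

The two reactions differ in one group: the tert-butyl group on C9 of the tert-butyl member is exchanged for a tert-butoxycarbonyl group in the tert-butoxycarbonyl member. On the left-hand side of each reaction stand two molecules. One is the same azine in both members, a six-membered aromatic ring of the atoms C3, C4, N8, C10, N5 and N2. The other is an alkene whose double bond joins the methylene end C1 to C9, the carbon that bears the group. On the right-hand side stands one bicyclic molecule: C3 and C10 are its bridgeheads, and three bridges of two atoms each link them, namely N2-N5, C4-N8 and C1-C9. Two bonds form, C3-C1 and C10-C9; the left-hand side has neither of them. No link between two atoms is gone. C1-C9 drops to a single bond. Within the azine ring, N2-N5 and C4-N8 rise to double bonds, while C3-N2, N5-C10, C4-C3 and C10-N8 drop to single bonds. The group stands directly on C9 on both sides of each reaction. C9 is an atom whose bonds change: it is one end of the new bond C10-C9 and one end of C1-C9. On the right-hand side, the group sits on the bridge C1-C9, next to the bridgehead C10.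

Structures are not part of the comparison: reactants and products are those optimised at B3LYP-D3(BJ)/def2-SVP for both levels; either member's reaction energy is a difference between the separate, relaxed molecules of the two sides: right-hand side less left-hand side; the four reaction energies are electronic energies, computed for the gas phase; which member has the lower, that is the more negative, reaction energy is said only for differences above 1.0 kcal/mol.

For the reaction energy at B3LYP/def2-SVP the calculation returns -5.5 kcal/mol for the tert-butyl member and -7.8 kcal/mol for the tert-butoxycarbonyl member; the difference comes to 2.3 kcal/mol, and the lower value belongs to the tert-butoxycarbonyl member.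

The tert-butyl member's reaction energy at B3LYP-D3(BJ)/def2-SVP amounts to -15.5 kcal/mol, the tert-butoxycarbonyl member's to -16.9 kcal/mol, so that the tert-butoxycarbonyl member lies 1.4 kcal/mol lower.

The difference, the tert-butoxycarbonyl member's reaction energy less the tert-butyl member's, is what a formal exchange would cost or give: the tert-butoxycarbonyl member's reaction forwards together with the tert-butyl member's backwards.

As the level changes, the tert-butyl member's reaction energy shifts by -10.0 kcal/mol, the tert-butoxycarbonyl member's by -9.1 kcal/mol; the difference reads -2.3 kcal/mol at B3LYP/def2-SVP and -1.4 kcal/mol at B3LYP-D3(BJ)/def2-SVP and so changes by 0.9 kcal/mol.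

For this class the count runs over 319 pairs, which draw on 277 reactions: signs aside, the median is 10.3 kcal/mol for a reaction energy's shift and 1.0 kcal/mol for a difference's change, and 2.0 kcal/mol bounds the change in eight pairs out of ten; 261 pairs can be ranked at B3LYP/def2-SVP, and at B3LYP-D3(BJ)/def2-SVP the ranking is unchanged in 209, reversed in 1 and lost, as too close, in 51; the pairs counted for the class include this pair.

On a further pair from this class, take the difference as it stands at B3LYP/def2-SVP and use that value at B3LYP-D3(BJ)/def2-SVP: eight pairs out of ten stay within 2.0 kcal/mol; in 209 of the 261 ranked pairs the lower member stays the same; a difference changes by 1.0 kcal/mol in the median, a reaction energy on its own shifts by 10.3 kcal/mol: at least twice as much; whether either level is right in itself, these counts do not say.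

Carried over unchanged, this pair's difference would be off by 0.9 kcal/mol, within the 2.0 kcal/mol allowed; the ranking is the same both times: the tert-butoxycarbonyl member lies lower at B3LYP/def2-SVP and at B3LYP-D3(BJ)/def2-SVP.

How often such an estimate holds was counted on some computed cases of the class; for further cases it may hold less often.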